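`Clc1cccc([N:7]=[N+:1]=[N-:3])c1.C1[CH:2]=[CH:5]1>>Clc1cccc([N:7]2[N:1]=[N:3][C@H:5]3C[C@@H:2]23)c1`

`CC(C)(C)[N:7]=[N+:1]=[N-:3].C1[CH:2]=[CH:5]1>>CC(C)(C)[N:7]1[N:1]=[N:3][C@@H:5]2C[C@H:2]12`

As drawn, from left to right, either reaction is a 1,3-dipolar cycloaddition of an azide to an alkene.

The single change between the two structures is the group on N7: the 3-chlorophenyl member carries a benzene ring with chlorine meta to the ring carbon bonded to N7, and the tert-butyl member carries a carbon with three methyl groups, bonded to N7. In each member the azide is a chain of three nitrogens, N7, N1 and N3, with a formal positive charge on the central N1 and a formal negative charge on the terminal N3. The partner in both reactions is cyclopropene, a ring of three carbons in which C2 and C5 are the doubly bonded pair and the third is a methylene carbon. Two bonds form, N7-C2 and N3-C5, and no bond breaks as drawn. C2-C5 drops to a single bond, and N7-N1 drops to a single bond. N1 and N3 are joined by a double bond in the azide and again in the product. The changed group sits directly on a reacting atom: N7 is one end of the azide chain and takes one of the two new bonds. Each product is a neutral bicycle: a ring of five atoms, N7, N1, N3, C5 and C2, fused through C2-C5 to the three-membered carbon ring, with the member's group still on N7.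

No structure is optimised anew for the other kind of energy: geometries and harmonic frequencies are those of B3LYP-D3(BJ)/def2-SVP; which barrier is the lower is said only for gaps over 1.0 kcal/mol; the level B3LYP-D3(BJ)/def2-SVP and the gas phase hold for every barrier here; either member's barrier starts from the separated molecules; for the free energies every molecule counts as an ideal gas at 1 atm and 298.15 K; two freely moving molecules have become one body at the saddle point, which trades translation and rotation for vibration, and the free energy counts this trade where the electronic energy does not.

In electronic energy the calculation gives 8.8 kcal/mol for the 3-chlorophenyl member and 9.4 kcal/mol for the tert-butyl member, a gap of 0.6 kcal/mol: too close to call.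

In free energy, the 3-chlorophenyl member has a barrier of 20.8 kcal/mol and the tert-butyl member one of 21.9 kcal/mol; between the two lies a gap of 1.1 kcal/mol, the 3-chlorophenyl member being the lower.

From electronic energy to free energy the 3-chlorophenyl member's barrier moves by +12.0 kcal/mol and the tert-butyl member's by +12.5 kcal/mol; the gap, the tert-butyl member's barrier less the 3-chlorophenyl member's, goes from +0.6 kcal/mol to +1.1 kcal/mol: a move of 0.5 kcal/mol.

With 490 pairs of 505 reactions of this class counted, a barrier's move has a median size of 13.8 kcal/mol, a gap's move one of 0.5 kcal/mol, and eight of ten gaps move by no more than 1.0 kcal/mol; among the 278 pairs with a called gap in electronic energy the order is the same in free energy for 222, the other way round for none and too close to call for 56; this pair is one of those counted.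

Should a further pair of this class come up, take the gap in electronic energy as the estimate of the gap in free energy, usually to within 1.0 kcal/mol; a single barrier is another matter: its median move, 13.8 kcal/mol, is at least twice the gap's, 0.5 kcal/mol; what is counted is how the change of the kind of energy carries through a pair, not the error of the harmonic treatment.

This pair's gap moves by 0.5 kcal/mol, within the 1.0 kcal/mol that eight of ten keep; too close to call in electronic energy, the pair's order is called in free energy: the 3-chlorophenyl member has the lower barrier.

How often such an estimate holds was counted on some computed cases of the class; for further cases it may hold less often.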